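In `C/[CH:2]=[CH:8]\OC(F)(F)F.CC(C)[C:1](=[O:10])[O:4][OH:6]>>C[C@@H:2]1[C@H:8](OC(F)(F)F)[O:6]1.CC(C)[C:1]([OH:10])=[O:4]`, C2-O6, C8-O6 and H6-O10 have to form, while O6-H6 and O6-O4 have to break. The step drawn here, read from left to right, is an epoxidation of an alkene by a peracid (the Prilezhaev reaction). O6 is the atom handed over: in `CC(C)[C:1](=[O:10])[O:4][OH:6]` it is bonded to O4 and H6, and in the product it is bonded to C2 and C8. The product `C[C@H:2]1[O:6][C@H:8]1OC(F)(F)F` carries a three-membered ring that contains one oxygen. C2-C8 drops to a single bond. On the other fragment, H6 ends on O10, C1-O10 drops to a single bond and O4-C1 rises to a double bond, and this yields `CC(C)C(=O)O`. All of these changes pass through one saddle point. How high does that saddle point stand above the starting molecules? Can one number answer this, and what happens to the number when the kind of energy changes?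

Unless something else is named, an energy here is an electronic energy at ωB97M-V/def2-TZVP on geometries from B3LYP-D3(BJ)/def2-SVP in the gas phase, and a barrier is counted from the separated molecules. The calculation finds a barrier in electronic energy above the separated molecules at ωB97M-V/def2-TZVP//B3LYP-D3(BJ)/def2-SVP in the gas phase that comes to 24.4 kcal/mol. What does the energy of the vibrations at rest do to this value? With zero-point energy included, the step has a barrier in electronic energy with zero-point energy above the separated molecules at ωB97M-V/def2-TZVP//B3LYP-D3(BJ)/def2-SVP in the gas phase that comes to 24.0 kcal/mol. Expressed as a shift, the barrier, counted from the separated molecules, moves by 0.4 kcal/mol, which counts as about the same, when electronic energy with zero-point energy takes the place of electronic energy at B3LYP-D3(BJ)/def2-SVP in the gas phase. Enthalpy is the next kind of energy to consider, and the same comparison can be made for it: the barrier, counted from the separated molecules, moves by 0.3 kcal/mol, which counts as about the same, when enthalpy takes the place of electronic energy at B3LYP-D3(BJ)/def2-SVP in the gas phase. What happens once free energy is the measure? The harmonic treatment brings the step to a barrier in free energy (harmonic, 1 atm) above the separated molecules at ωB97M-V/def2-TZVP//B3LYP-D3(BJ)/def2-SVP in the gas phase that comes to 35.0 kcal/mol.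

The treatment of low modes after Grimme gives each vibration an entropy between that of a harmonic oscillator and that of a free rotor, closer to the rotor the softer the vibration, while zero-point energy and enthalpy stay harmonic. With this treatment the step has a barrier in free energy (low modes after Grimme, 1 atm) above the separated molecules at ωB97M-V/def2-TZVP//B3LYP-D3(BJ)/def2-SVP in the gas phase that comes to 36.9 kcal/mol.

What does a change of standard state do to these free energies? For the harmonic treatment, the barrier, counted from the separated molecules, rises by 8.7 kcal/mol when free energy (harmonic, 1 M) takes the place of electronic energy at B3LYP-D3(BJ)/def2-SVP in the gas phase. For low modes after Grimme, the same standard state leaves the step with a barrier in free energy (low modes after Grimme, 1 M) above the separated molecules at ωB97M-V/def2-TZVP//B3LYP-D3(BJ)/def2-SVP in the gas phase that comes to 35.0 kcal/mol.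

Where does the step lead once the saddle point is passed? The step shows a -57.8 kcal/mol reaction energy in electronic energy between the minima at the two ends of the path at ωB97M-V/def2-TZVP//B3LYP-D3(BJ)/def2-SVP in the gas phase. The path also shows a -57.0 kcal/mol reaction energy in electronic energy between the minima at the two ends of the path at B3LYP-D3(BJ)/def2-SVP in the gas phase.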